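What does the step `C[C:7](C)=[C:4]=O.c1csc([C:5]#[CH:1])c1>>C[C:7]1(C)[C:4](=O)[C:5](c2cccs2)=[CH:1]1` make of its two molecules, atom by atom?

In the ketene `C[C:7](C)=[C:4]=O`, two methyl groups sit on C7, which is doubly bonded to C4, and C4 is doubly bonded to the oxygen atom. In the alkyne `[CH:1]#[C:5]c1cccs1`, a thiophene ring sits on C5, and C1, at the other end of the triple bond, bears a hydrogen atom.

The step drawn here, read from left to right, is a [2+2] cycloaddition of a ketene with an alkyne to a cyclobutenone.

The product `C[C:7]1(C)[CH:1]=[C:5](c2cccs2)[C:4]1=O` has C7, C4, C5 and C1 in one ring. Two bonds form and no bond breaks: C7-C1 joins the hydrogen-bearing end of the alkyne to the carbon with the two methyl groups, and C4-C5 joins the carbonyl carbon to the carbon with the thiophene ring. C7-C4 drops to a single bond. C5-C1, a triple bond in the alkyne, is a double bond in the product. In the product, C7 has four carbon neighbours: the two methyl carbons, C4 and C1. C5 has three: C4, C1 and the attached carbon of the thiophene ring.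

Both levels are run on one set of geometries, from B3LYP-D3(BJ)/def2-SVP; all energies are electronic energies in the gas phase; a reaction energy is the difference between the separate, relaxed molecules of the two sides. From B3LYP/def2-SVP to B3LYP-D3(BJ)/def2-SVP this step's reaction energy goes from -41.4 kcal/mol to -47.6 kcal/mol: the reaction energy shifts by -6.2 kcal/mol. Over 76 counted steps of this class, the shift has a median of -5.5 kcal/mol, eight of ten from -7.5 kcal/mol to -4.1 kcal/mol; this step, one of those counted, lies inside that span. With a further step of this class in hand, the class's rule gives that step's reaction energy at B3LYP-D3(BJ)/def2-SVP as the one at B3LYP/def2-SVP less 5.5 kcal/mol, with a margin of 2.0 kcal/mol, that span's farthest reach from its median; that margin is on the change of level alone. This step by the rule: -41.4 kcal/mol less 5.5 kcal/mol comes to -46.9 kcal/mol, where B3LYP-D3(BJ)/def2-SVP gives -47.6 kcal/mol, a gap of 0.7 kcal/mol, inside the margin.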